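Both paths begin from the same pair of molecules. One is `C1C[C:5](=[CH2:7])[C:6]1=[CH2:3]`, a four-membered ring whose neighbouring carbons C5 and C6 each carry an exocyclic methylene group, C7 on C5 and C3 on C6. The four carbons C3, C6, C5 and C7 make up a diene. The other molecule is `c1coc(C[CH:8]=[O:2])n1`, an aldehyde with O2 as its carbonyl oxygen. Its carbonyl carbon C8 is joined through one methylene group to a five-membered ring that holds oxygen and nitrogen.

Which bonds change on the way to the product? The reaction as drawn is `C1C[C:5](=[CH2:7])[C:6]1=[CH2:3].c1coc(C[CH:8]=[O:2])n1>>c1coc(C[C@H:8]2[CH2:3][C:6]3=[C:5](CC3)[CH2:7][O:2]2)n1`. Two bonds form, C3-C8 and C7-O2: the methylene carbon C3 bonds to the carbonyl carbon C8, and the methylene carbon C7 bonds to the carbonyl oxygen O2. A six-membered ring of O2, C8, C3, C6, C5 and C7 closes. C3-C6 drops to a single bond, C5-C7 drops to a single bond, C8-O2 drops to a single bond, and C6-C5 rises to a double bond. The four-membered ring stays in place beside the new ring.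

Where, then, do the paths part? The drawn changes are the same on both, and the fork goes by name: one path is endo, the other exo. C8 becomes a stereocentre, and the two products are drawn with opposite configurations there. As drawn, the endo path leads to `c1coc(C[C@H]2CC3=C(CC3)CO2)n1`, the exo path to `c1coc(C[C@@H]2CC3=C(CC3)CO2)n1`. These are mirror images, and the hand drawn is arbitrary, since each path gives both enantiomers. Three questions stay open: how high each barrier is, how evenly the new bonds form on each path, and which of them has come further.

Where on its path does each transition state stand? On both paths, the reacting atoms form a ring of six atoms. By bond order is meant the Wiberg bond order in the IAO basis, at B3LYP-D3(BJ)/def2-SVP. The transition state is central in both paths. As for the forming bonds, the two paths are about the same in the mean share of their change in bond order that the two forming bonds have made, the share of its change in bond order that C3-C8 has made and the share of its change in bond order that C7-O2 has made, all at the transition state.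

What energy separates the two sides of the reaction? Here the level is ωB97M-V/def2-TZVP//B3LYP-D3(BJ)/def2-SVP in the gas phase, energies are told in electronic energy and a barrier is measured from the separated molecules, save where something else is named. In the calculation, the reaction energy in electronic energy between the separate, relaxed molecules of the two sides at ωB97M-V/def2-TZVP//B3LYP-D3(BJ)/def2-SVP in the gas phase on the exo path, -25.2 kcal/mol, and that on the endo path, -25.2 kcal/mol, are about the same.

How high is each barrier? With the exo and endo transition states side by side, going from the exo path to the endo path lowers the barrier in electronic energy above the separated molecules at ωB97M-V/def2-TZVP//B3LYP-D3(BJ)/def2-SVP in the gas phase by 2.5 kcal/mol, from 24.4 kcal/mol to 21.9 kcal/mol. On these barriers, the endo path is favoured over the exo path, of the paths computed.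

Each path is one reaction step, and C3-C8 and C7-O2 form in that same step. How evenly do they form on each path? The calculation finds that the synchronicity at the endo transition state, 0.79, is smaller than that at the exo transition state, 0.88.

Which of the two new bonds has come further on the endo path? In the optimised structure, C3-C8 is further along than C7-O2 at the endo transition state.

What do the two barriers look like with the method that produced the geometries? There, the barrier in electronic energy above the separated molecules at B3LYP-D3(BJ)/def2-SVP in the gas phase on the exo path, 19.1 kcal/mol, is higher than that on the endo path, 15.8 kcal/mol.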